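`C[C:2]#[N+:7][O-:4].CN(c1ccc(C(F)(F)F)cc1)[C:9]#[N:3]`

Two new bonds have to be made in this step, C2-N3 and O4-C9, and the drawing marks none as broken outright. Here is the reaction as drawn: `C[C:2]#[N+:7][O-:4].CN(c1ccc(C(F)(F)F)cc1)[C:9]#[N:3]>>CN(c1ccc(C(F)(F)F)cc1)[c:9]1[o:4][n:7][c:2](C)[n:3]1`. As drawn, from left to right, this step is a 1,3-dipolar cycloaddition of a nitrile oxide to a cyano group.

Read the first molecule from its methyl group. The methyl sits on C2, C2 is triple-bonded to N7, which carries the plus charge, and N7 is bonded to O4, which carries the minus charge. The second molecule has its cyano group, C9 triple-bonded to N3, on an amine nitrogen. That nitrogen also carries a methyl group and a benzene ring, and the ring has a trifluoromethyl group at the position opposite the nitrogen.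

So C2 of the first molecule pairs with N3 of the cyano group, and O4 pairs with C9. The product carries a five-membered ring, running C9, O4, N7, C2, N3 and back to C9, with both formal charges gone. The methyl group stays on C2 and the amine nitrogen stays on C9. C2-N7 and N3-C9 are triple bonds on the left and ring bonds on the right, and N7-O4 is a ring bond on the right too.

Anyone weighing up this ring synthesis wants two things from the calculation: a position on the path and a height. For the numbers, unless something else is named, barriers are counted from the complex of the two partners and given in electronic energy, in the gas phase, at B3LYP-D3(BJ)/def2-SVP. By bond order is meant the Wiberg bond order in the IAO basis, by charge the IAO charge.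

Where does the transition state lie? The transition state lies at 27% of the stretch of the path in which the bonds change. The pairs to watch around there are C2 with N3 and O4 with C9. Once 26% of the stretch of the path in which the bonds change lies behind, the electronic energy at B3LYP-D3(BJ)/def2-SVP in the gas phase has come to 17.9 kcal/mol above the complex of the two partners; C2-N3 measures 2.07 Å (bond order 0.28), O4-C9 measures 2.31 Å (0.19).

How high is the barrier? In the calculation the step has a barrier that comes to 17.9 kcal/mol in electronic energy above the complex of the two partners at B3LYP-D3(BJ)/def2-SVP in the gas phase. Beside it, the second method gives a barrier that comes to 19.3 kcal/mol in electronic energy above the complex of the two partners at ωB97M-V/def2-TZVP//B3LYP-D3(BJ)/def2-SVP in the gas phase.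

How far have the bond changes come at the transition state? Judged by how far the bond changes have come at the transition state, 21% on average (under 40% early, over 60% late), the transition state is early; the per cent of the stretch says where it lies on the way, which is another measure. The path runs in one stage.

Past the transition state the same four atoms, C2, N3, O4 and C9, are still the ones to watch on the way to the ring. Once 49% of the stretch of the path in which the bonds change lies behind, the electronic energy at B3LYP-D3(BJ)/def2-SVP in the gas phase has come to 9.6 kcal/mol above the complex of the two partners; C2-N3 measures 1.76 Å (bond order 0.68), O4-C9 measures 2.11 Å (0.40).

The point at 49% of that stretch is not the path's end: its energy stands 61.0 kcal/mol above the minimum at the product end of the path. The whole step comes out with a reaction energy that comes to -51.4 kcal/mol in electronic energy between the minima at the two ends of the path at B3LYP-D3(BJ)/def2-SVP in the gas phase.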